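`FC(F)/[CH:3]=[CH:1]/[CH2:8][SiH3:2]`

Si2-C3 has to form and Si2-C8 has to break in `FC(F)/[CH:3]=[CH:1]/[CH2:8][SiH3:2]>>FC(F)[C@@H:3]([CH:1]=[CH2:8])[SiH3:2]`. The step drawn here, read from left to right, is a 1,3-silyl shift of an allylsilane. I start with what the drawing gives me. On the left, Si2 is the silicon of a silyl group, and it hangs on C8, a methylene carbon. C8 is joined to C1, and C1 carries a double bond to C3. C3 holds the difluoromethyl group and one hydrogen. On the right, Si2 sits on C3. C3 now has four different neighbours: the silyl group, the difluoromethyl group, C1 and a hydrogen. C3 is drawn as a stereocentre. C8 has become a methylene end. The three carbons C8, C1 and C3 stay joined in one chain, and Si2 goes from one end of that chain to the other. Two bonds to silicon are in play: one forms, one breaks. The chain has to move its double bond as well. C8-C1 rises to a double bond. C1-C3 drops to a single bond. The difluoromethyl group stays on C3 on both sides. No ring appears on either side, and both sides are neutral.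

Three things stay open, and I take them in turn: where the saddle point lies, what Si2 is doing there, and how high it stands. I fix the terms now. The level is B3LYP-D3(BJ)/def2-SVP in the gas phase and the energies are given in electronic energy, unless something else is named; a barrier is counted from the minimum at the reactant end of the path. The bond orders are of Wiberg's kind, in the IAO basis. The path runs in one stage.

Where does the transition state lie? The transition state lies at 51% of the stretch of the path in which the bonds change. What do Si2-C3 and Si2-C8 look like at that saddle point? At 51% of the stretch of the path in which the bonds change the electronic energy at B3LYP-D3(BJ)/def2-SVP in the gas phase is 49.3 kcal/mol above the minimum at the reactant end of the path, with Si2-C3 at 2.33 Å (bond order 0.25), Si2-C8 at 2.33 Å (0.27). How far have Si2-C3 and Si2-C8 come at that saddle point, counted in bond order? The two forming and breaking bonds have made 50% of their change in bond order at the transition state, on average: by that measure (under 40% early, over 60% late) it is central; where it lies on the way, in per cent of the stretch, is another measure. How high is the climb to this arrangement of Si2, C3 and C8? The climb comes out as a 49.3 kcal/mol barrier in electronic energy above the minimum at the reactant end of the path at B3LYP-D3(BJ)/def2-SVP in the gas phase. Beside it stands a 47.3 kcal/mol barrier in electronic energy above the minimum at the reactant end of the path at ωB97M-V/def2-TZVP//B3LYP-D3(BJ)/def2-SVP in the gas phase.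

I commit to that and move on to Si2-C3 and Si2-C8 on the far side of the saddle point. At 97% of the stretch of the path in which the bonds change the electronic energy at B3LYP-D3(BJ)/def2-SVP in the gas phase is 19.8 kcal/mol above the minimum at the reactant end of the path, with Si2-C3 at 1.99 Å (bond order 0.79), Si2-C8 at 2.76 Å (0.05). At 97% of that stretch the path is not yet at its end: the energy there lies 18.7 kcal/mol above the minimum at the product end of the path. That leaves a reaction energy of 1.1 kcal/mol in electronic energy between the minima at the two ends of the path at B3LYP-D3(BJ)/def2-SVP in the gas phase.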